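A: How high is the barrier when two aromatic rings with a nitro group beside their joining bond must pass each other?

B: The coordinates and energies were obtained with OrbMol v2, a neural network potential. Let us begin with the drawings. This is `[O:6]=C1C(N)=C(OC)C(=O)c2[c:5]1[c:7](-[c:1]1[c:8](ccc[cH:4]1)[N+:10](=[O:2])[O-])[n:9]cc2`, molecule A. A pyridine ring, fused to a quinone that carries a methoxy and an amino group, joins a nitrobenzene ring through C7-C1, carbon to carbon.

A: And the partner?

B: This is `c1ccc(CN(C)c2[n:15][c:13](-[n:11]3[cH:16]cn[c:12]3[CH2:18]C)[c:17](c(n2)C)[N+:14]([O-])=O)cc1`, molecule B. The ring nitrogen N11 of an imidazole joins C13 of a pyrimidine, which also carries a methyl group and a benzyl(methyl)amino group. Here a five-membered ring meets a six-membered one, whereas molecule A has two six-membered rings at its axis.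

A: What do they have in common?

B: The step, each time, is a turn about the bond between two aromatic rings, through the flat form. Each axis has a nitro group one atom away and a ring nitrogen beside it. In molecule A those groups sit on opposite rings; in molecule B the pyrimidine holds both.

A: Take the neighbours in turn.

B: Around C7-C1 of molecule A, N9 is bare, C5 belongs to a fused ring, C4 bears a hydrogen and C8 bears a nitro group. Going through the plane brings C5 of molecule A past C4 and N9 past C8. Next to the axis of molecule B, C12 bears a methylene carbon, C16 bears a hydrogen, C17 bears a nitro group and N15 is bare. That methylene carbon belongs to an ethyl group. In the flat form of molecule B C12 lines up with N15, and C16 with C17.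

A: Which energy are we counting?

B: Gas-phase electronic energy is meant, counted from the first minimum. The computation gives a barrier of 15.0 kcal/mol for molecule A. One starting conformer of each molecule was followed. The end minus the start of molecule A is 0.2 kcal/mol, too little to call one the lower.

A: Which level of theory stands behind those values?

B: The potential imitates ωB97M-V with def2-TZVPD.

A: Then walk me along the path of molecule A.

B: At the saddle point the twist about C7-C1 of molecule A comes to 9°; it is about 80° at the start and about 90° at the end. At the saddle point the torsion angle C5-C7-C1-C8 of molecule A comes to 168°. O6 is the carbonyl oxygen on the carbon bonded to C5. Where C5 of molecule A passes C4, O6···H4 closes to 1.99 Å at the transition state. N10 is the nitro nitrogen. Where N9 of molecule A passes C8, the nearest approach is N9···N10 at 2.50 Å. C7-C1 of molecule A is 1.50 Å at all three points. The angle C5-C7-C1 of molecule A is 123° at the start, 129° at the transition state and 123° at the end. The group joined through C8-N10 of molecule A turns as well.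

A: And the path of molecule B?

B: The calculation places a saddle point 4.7 kcal/mol above the start for molecule B. The second minimum of molecule B sits 2.1 kcal/mol above the first. The twist about N11-C13 of molecule B moves from about 40° through 2° at the saddle to about 35°. H18 sits on the methylene carbon of the ethyl group. Where C12 of molecule B passes N15, the nearest approach is H18···N15 at 2.51 Å. A turn about C17-N14 of molecule B comes with the motion.

A: Set the barriers beside each other.

B: Molecule B passes over a barrier 10.3 kcal/mol lower than that of molecule A.

A: Can we credit that gap to the axis?

B: These are different molecules, so a gap in barrier need not come from the axis alone.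

A: And how many paths did we follow?

B: A single way over the top was found for each molecule, and others may exist.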